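`N[C:2](N)=[N:4]C[CH:5]=[O:8]`

Student: How far does the barrier of this ring closure move when the same saddle point is evaluated at other levels of theory?

Tutor: Start with the ring in which the bonds change. At the saddle point the reacting atoms C2, N4, C5 and O8 form a ring of four atoms. The drawn structures show which bonds are involved. The reactant `N[C:2](N)=[N:4]C[CH:5]=[O:8]` carries a double bond between C2 and N4, with two amino groups on C2, and an aldehyde group at C5 and O8; a methylene group links N4 to C5. In the product `N[C:2]1(N)[O:8][C@H:5]2C[N:4]21` the nitrogen N4 is bonded to C5 and the oxygen O8 is bonded to C2. Two bonds form: C5-N4 closes, and C2-O8 closes. In the same step C5-O8 drops to a single bond, and C2-N4 drops to a single bond. The drawn product has two fused rings that share the bond between N4 and C5: a three-membered ring through the methylene carbon, and a four-membered ring through C2 and O8.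

Now your question. How high is the climb to this saddle point, and where does the product lie against the reactant? What does the number become when the level is changed while the structures are kept? Before any energy, the convention: barriers are counted from the minimum at the reactant end of the path; unless something else is named they are given in electronic energy, in the gas phase, at B3LYP-D3(BJ)/def2-SVP.

The saddle point and the minima on both sides were optimised at B3LYP-D3(BJ)/def2-SVP, and every other level is a single point on those structures. For the climb, with the saddle point and the minima on both sides kept as optimised at B3LYP-D3(BJ)/def2-SVP, the barrier in electronic energy above the minimum at the reactant end of the path in the gas phase comes to 54.4 kcal/mol at B3LYP-D3(BJ)/def2-SVP, 54.3 kcal/mol at B3LYP/def2-SVP and 50.8 kcal/mol at M06-2X/def2-TZVP.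

Take the dispersion term by itself next. Here at B3LYP-D3(BJ)/def2-SVP, in electronic energy, the D3(BJ) dispersion term moves the barrier, counted from the minimum at the reactant end of the path, by 0.1 kcal/mol, which counts as about the same.

Then comes the change to the other level, for which set against B3LYP-D3(BJ)/def2-SVP, M06-2X/def2-TZVP//B3LYP-D3(BJ)/def2-SVP lowers the barrier, counted from the minimum at the reactant end of the path, by 3.6 kcal/mol, both in electronic energy in the gas phase.

What about the energy of the product side? At the geometry's own level the calculation finds a reaction energy in electronic energy between the minima at the two ends of the path at B3LYP-D3(BJ)/def2-SVP in the gas phase that comes to 46.0 kcal/mol. The next level in the row brings a reaction energy in electronic energy between the minima at the two ends of the path at B3LYP/def2-SVP//B3LYP-D3(BJ)/def2-SVP in the gas phase that comes to 45.6 kcal/mol. The remaining single points yield a reaction energy in electronic energy between the minima at the two ends of the path at M06-2X/def2-TZVP//B3LYP-D3(BJ)/def2-SVP in the gas phase that comes to 38.1 kcal/mol.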